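`COC(=O)[CH:2]=[N+:6]=[N-:9].C/[CH:7]=[CH:5]/C=O`

At the saddle point of this step the reacting atoms form a ring of five atoms: C2, N6, N9, C7 and C5. Keep your eye on those five as you read the reaction, `COC(=O)[CH:2]=[N+:6]=[N-:9].C/[CH:7]=[CH:5]/C=O>>COC(=O)[C@@H:2]1[N:6]=[N:9][C@@H:7](C)[C@@H:5]1C=O`. As drawn, from left to right, this step is a 1,3-dipolar cycloaddition of a diazo compound to an alkene.

What are the two molecules? On the left stands the diazo compound. Its chain of three reacting atoms runs C2, N6, N9, with a formal plus charge on N6 and a formal minus charge on N9. C2 carries one hydrogen and a methyl ester group, and the carbonyl carbon of that ester is bonded directly to C2.

Beside it stands the alkene, an aldehyde of four carbons with its double bond drawn trans. C7 and C5 are the two carbons of that double bond. What sits on them? C7 bears one hydrogen and a methyl group. C5 bears one hydrogen and the aldehyde group, whose carbonyl carbon is bonded directly to C5. Now look at the two carbons that end up joined, C2 and C5: each of them carries a carbonyl group on its neighbouring carbon. C7, the carbon that meets the nitrogen end, carries the methyl group.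

Which bonds form? There are two of them. C2-C5 forms, joining the carbon of the diazo compound to the carbon that bears the aldehyde group. N9-C7 forms, joining the terminal nitrogen to the carbon that bears the methyl group. And what else do you see in the drawing? C2-N6 drops to a single bond, and C5-C7 drops to a single bond. No atom leaves, and every atom of both molecules is found again on the right.

What do you have on the right, then? You have one molecule with a five-membered ring, which runs C2, N6, N9, C7, C5 and back to C2. N6 and N9 are joined there by a double bond, and the formal charges are gone. The ester group stands on C2, the aldehyde group on C5 and the methyl group on C7. All three of these ring carbons are drawn as stereocentres.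

Energies are electronic, at B3LYP-D3(BJ)/def2-SVP in the gas phase, counted from the complex of the two partners; how far a bond has come means the share made of its change in Wiberg bond order between the path's two ends. This step's barrier is 22.6 kcal/mol and its reaction energy -12.8 kcal/mol. At the saddle point C2-C5 measures 2.23 Å (bond order 0.35) and N9-C7 measures 2.06 Å (bond order 0.42). At the saddle point the two forming bonds have come 40% of their way on the mean; its class, 657 steps computed alike, has a median of 34%, with eight of ten from 27% to 39%: this step lies at the upper edge of that span, within a point of its end. Of these steps the half with a reaction energy of -23.3 kcal/mol or under has its saddle points at a median of 32%, the other half at 37%: in this class the bonds have come less far at the saddle points of the more downhill steps; this step is of the less downhill half. Its class beside two others computed alike, in the order of their median reaction energies; each gives that median and the median of how far the bonds have come at the saddle points: a 1,3-dipolar cycloaddition of a nitrile imine to an alkene, 273 steps: -56.0 kcal/mol, 23%; this step's class, 657 steps: -23.3 kcal/mol, 34%; a retro-Diels-Alder loss of an alkyne from a 7-oxanorbornadiene to a furan, 90 steps: +11.2 kcal/mol, 60%. Eight of ten or more of the steps of this step's class keep within 7 points of its median; allow for as much on a next step of the class; less far the more downhill that next step is. For steps of this kind the more reliable ωB97M-V/def2-TZVP puts the reaction energy about 8 kcal/mol lower than B3LYP-D3(BJ)/def2-SVP does, which would make it about -21 kcal/mol for this step. At ωB97M-V/def2-TZVP the median reaction energy for this step's class would be about -31 kcal/mol in place of -23.3 kcal/mol.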